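The phenylsulfonyl member, as drawn: `O=S(=O)(c1ccccc1)[CH:2]=[N+:4]=[N-:3].N#CC[C:8]#[CH:6]>>N#CC[C:8]1=[CH:6][C@@H:2](S(=O)(=O)c2ccccc2)[N:4]=[N:3]1`

The hydrogen member, as drawn: `[CH2:2]=[N+:4]=[N-:3].N#CC[C:8]#[CH:6]>>N#CC[C:8]1=[CH:6][CH2:2][N:4]=[N:3]1`

As drawn, from left to right, either reaction is a 1,3-dipolar cycloaddition of a diazo compound to an alkyne.

Same in both: the alkyne partner, `[CH:6]#[C:8]CC#N`, a terminal alkyne with C6 and C8 joined by the triple bond. C6 carries a hydrogen; C8 carries a methylene, and that methylene carries a cyano group. Also the same: the diazo unit, a chain of three atoms, with N4 in the middle bearing the formal plus charge, C2 on one side and N3 at the end bearing the formal minus charge.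

In each member two bonds form, C2-C6 and N3-C8, and nothing is drawn as breaking outright. C2-N4 drops to a single bond, and the C6-C8 triple bond drops to a double bond.

One thing differs, and it sits on C2. In the phenylsulfonyl member, C2 carries a hydrogen and a phenylsulfonyl group, attached through a sulfur that also bears two oxygens and a phenyl ring. In the hydrogen member, a second hydrogen stands in that place. C2 gains a new bond, which puts the varied group directly on a reacting atom.

Each product is a five-membered ring of C2, N4, N3, C8 and C6, drawn with double bonds at N3-N4 and C6-C8. The methylene and its cyano group stay on C8, and the varied group stays on C2, which is a stereocentre in the phenylsulfonyl member's product.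

Electronic energy and the level B3LYP-D3(BJ)/def2-SVP hold for every barrier here; either member's barrier starts from the separated molecules; two barriers that lie 1.0 kcal/mol or less apart count as too close to call; the geometries come from the gas phase for both media.

The phenylsulfonyl member's barrier stands at 8.6 kcal/mol and the hydrogen member's at 11.0 kcal/mol in the gas phase, a gap of 2.4 kcal/mol with the phenylsulfonyl member as the lower.

For the phenylsulfonyl member the barrier in a conductor-like polarizable continuum model of toluene is 10.5 kcal/mol, for the hydrogen member it is 11.7 kcal/mol; the phenylsulfonyl member's is the lower by 1.2 kcal/mol.

Going from the gas phase to the conductor-like model of toluene, the barrier of the phenylsulfonyl member moves by +1.9 kcal/mol, that of the hydrogen member by +0.7 kcal/mol; with its sign, as the hydrogen member's barrier less the phenylsulfonyl member's, the gap reads +2.4 kcal/mol and then +1.2 kcal/mol: a move of 1.2 kcal/mol.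

Among 326 counted pairs that 312 reactions of the class form, barriers move by 0.9 kcal/mol in the median, gaps by 0.3 kcal/mol, each taken without its sign; in eight of ten pairs the gap moves by 0.7 kcal/mol at most; counted over the 225 pairs whose gap is called in the gas phase: the same order in the conductor-like model of toluene in 211, the other order in none, too close to call in 14; the count holds this pair too.

With a further pair of the class in view, the gap in the gas phase stands for the gap in the conductor-like model of toluene, give or take 0.7 kcal/mol in eight cases of ten; the barriers themselves move at least twice as far: 0.9 kcal/mol in the median against 0.3 kcal/mol; none of these numbers says how accurate the continuum model is.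

With 1.2 kcal/mol, the move of this pair's gap lies beyond the 0.7 kcal/mol that eight of ten keep; the phenylsulfonyl member has the lower barrier in the gas phase and in the conductor-like model of toluene alike: the order holds.

How often such an estimate holds was counted on some computed cases of the class; for further cases it may hold less often.

With the geometries unchanged, a better level, ωB97M-V/def2-TZVP, gives gas-phase barriers of 15.2 kcal/mol for the phenylsulfonyl member and 14.4 kcal/mol for the hydrogen member. By those values the two barriers are too close to rank. In toluene, by the same solvent shifts as above, they become 17.1 kcal/mol for the phenylsulfonyl member and 15.1 kcal/mol for the hydrogen member, so there the hydrogen member has the lower barrier, the reverse of the order found above.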